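`O=c1o[cH:8][cH:9][cH:4][cH:6]1.O=[N+]([O-])/[CH:3]=[CH:1]/C1CC1`

Read from the drawing, each reacting atom has its own neighbour: in the pyrone, C8 is bonded to the ring oxygen and C6 to the carbonyl carbon, and in the alkene, C3 bears the nitro group and C1 the cyclopropyl group. The reaction as drawn is `O=c1o[cH:8][cH:9][cH:4][cH:6]1.O=[N+]([O-])/[CH:3]=[CH:1]/C1CC1>>O=C1O[C@@H:8]2[CH:9]=[CH:4][C@H:6]1[C@@H:3]([N+](=O)[O-])[C@@H:1]2C1CC1`. As drawn, from left to right, this step is a Diels-Alder reaction of a 2-pyrone with an alkene.

The pyrone `O=c1[cH:6][cH:4][cH:9][cH:8]o1` is a six-membered ring of five carbons and one oxygen, with the carbonyl carbon lying between the ring oxygen and C6. Its four carbons that carry hydrogen run in the chain C8, C9, C4, C6, and this chain is the diene, with double bonds drawn at C9-C8 and C6-C4. The alkene `O=[N+]([O-])/[CH:3]=[CH:1]/C1CC1` has one hydrogen on each of C3 and C1, and its nitro nitrogen carries a formal positive charge, balanced by a formal negative charge on one nitro oxygen.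

Two bonds form: C6-C3 joins the carbon beside the carbonyl to the carbon bearing the nitro group, and C8-C1 joins the carbon beside the ring oxygen to the carbon bearing the cyclopropyl group. C3-C1, C9-C8 and C6-C4 each drop to a single bond, and C4-C9 rises to a double bond. New in the product `O=C1O[C@@H:8]2[CH:9]=[CH:4][C@H:6]1[C@@H:3]([N+](=O)[O-])[C@@H:1]2C1CC1` is a carbocycle of six atoms, C6, C3, C1, C8, C9 and C4, bridged from C8 to C6 by the ring oxygen and the carbonyl carbon.

The geometries come from B3LYP-D3(BJ)/def2-SVP; the barriers, electronic energies in the gas phase, count from the separated molecules. From B3LYP-D3(BJ)/def2-SVP to B3LYP-D3(BJ)/def2-TZVP this step's barrier goes from 15.0 kcal/mol to 20.3 kcal/mol: by +5.3 kcal/mol. In its class, 180 steps computed alike, the same change comes to +4.8 kcal/mol in the median and to between +4.0 kcal/mol and +6.1 kcal/mol in eight of ten: this step lies inside that span. A next step of this class computed alike: its barrier at B3LYP-D3(BJ)/def2-SVP plus the class's median, give or take 1.3 kcal/mol, is what to expect at B3LYP-D3(BJ)/def2-TZVP: it held in eight of ten or more of these steps. Left as it stands, this step's 15.0 kcal/mol at B3LYP-D3(BJ)/def2-SVP lies 5.3 kcal/mol from its barrier at B3LYP-D3(BJ)/def2-TZVP; once the median is added the distance is 0.5 kcal/mol (the sum: 19.8 kcal/mol): within the allowance. The 180 steps counted include this step.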